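`Br[C:6](=[CH2:1])[CH:9]=[O:8].CS[CH:4]=[CH2:3]`

I start with what is drawn. One molecule carries a bromine on C6. C6 also holds the methylene end C1 by a double bond and the aldehyde carbon C9 by a single bond. C9 is double-bonded to O8, the one oxygen in either molecule. The other molecule carries a methylthio group on C4, and C4 is double-bonded to its methylene end C3. C1 and C3 each bear two hydrogens and no other group. The reaction as drawn:

`Br[C:6](=[CH2:1])[CH:9]=[O:8].CS[CH:4]=[CH2:3]>>CS[C@@H:4]1[O:8][CH:9]=[C:6](Br)[CH2:1][CH2:3]1`

The step drawn here, read from left to right, is a hetero-Diels-Alder reaction of a heterodiene with an alkene.

I read the bonds off the drawing. C1-C3 forms. O8-C4 forms. That makes two new bonds, each joining one molecule to the other. I walk round the new ring: O8, C9, C6, C1, C3, C4. Six atoms, then. Inside that ring C6-C9 rises to a double bond. C1-C6 drops to a single bond. C9-O8 drops to a single bond. C3-C4 drops to a single bond. The bromine stays on C6. The methylthio group stays on C4, and C4 now bears oxygen, sulfur, carbon and hydrogen. Those are the drawn changes. What they cost and in what order they come, the drawing leaves open.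

I need two conventions for the path. Bond orders are Wiberg bond orders in the IAO basis and charges are IAO charges. Unless something else is named, an energy here is an electronic energy at B3LYP-D3(BJ)/def2-SVP in the gas phase and a barrier is counted from the complex of the two partners. The transition state computed for this step is the exo one.

Now I follow the path from the reactant end. I take C1-C3 and O8-C4 as the bonds to watch. At 2% of the stretch of the path in which the bonds change, the electronic energy at B3LYP-D3(BJ)/def2-SVP in the gas phase is 5.6 kcal/mol above the complex of the two partners, with C1-C3 at 2.54 Å (bond order 0.09), O8-C4 at 2.80 Å (0.03).

Where does the transition state lie? The transition state is reached at 33% of the stretch of the path in which the bonds change.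

How high is it? I write down a barrier that comes to 14.1 kcal/mol above the complex of the two partners, in electronic energy at B3LYP-D3(BJ)/def2-SVP in the gas phase. Beside it I set a barrier that comes to 20.0 kcal/mol above the complex of the two partners, in electronic energy at ωB97M-V/def2-TZVP//B3LYP-D3(BJ)/def2-SVP in the gas phase.

I note one plain fact about the profile. The path has a single stage.

How far have the bond changes come at the saddle point? Judged by how far the bond changes have come at the transition state, 33% on average (under 40% early, over 60% late), the transition state is early; the per cent of the stretch says where it lies on the way, which is another measure.

I go on along the path and stay with C1-C3 and O8-C4. At 50% of the stretch of the path in which the bonds change, the electronic energy at B3LYP-D3(BJ)/def2-SVP in the gas phase is 11.0 kcal/mol above the complex of the two partners, with C1-C3 at 1.65 Å (bond order 0.82), O8-C4 at 2.44 Å (0.25). At 50% of that stretch the path is not yet at its end: the energy there lies 38.9 kcal/mol above the minimum at the product end of the path. For the whole step, the calculation gives a reaction energy that comes to -27.9 kcal/mol between the minima at the two ends of the path, in electronic energy at B3LYP-D3(BJ)/def2-SVP in the gas phase.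

Do C1-C3 and O8-C4 change together or one after the other? Along the path O8-C4 lags behind C1-C3.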